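`FC(F)(F)[C:9]#[N+:8][O-:4].O=C1CCC[CH:2]=[C:5]1Cl>>O=C1CCC[C@@H:2]2[C:9](C(F)(F)F)=[N:8][O:4][C@:5]12Cl`

Two bonds form in this step, C9-C2 and O4-C5. One molecule is a chain of oxygen, nitrogen and carbon that ends in a trifluoromethyl group; the other is a six-membered ring ketone with a carbon-carbon double bond next to the carbonyl group and a chlorine on that double bond. The new bonds close a second ring onto the ketone.

As to names, partner A is `[O-:4][N+:8]#[C:9]C(F)(F)F`, which bears O4, N8 and C9, and partner B is `O=C1CCC[CH:2]=[C:5]1Cl`, which bears C2 and C5.

In the computed path, at the reactant end of the path the two partners lie side by side in one complex.

In e, and in the order reactant end of the path, transition state, product end, the labelled atoms bear these IAO charges, at B3LYP-D3(BJ)/def2-SVP: C9 -0.08, -0.05, 0.06; N8 0.36, 0.25, -0.04; O4 -0.29, -0.27, -0.24; C2 -0.12, -0.13, -0.14; C5 -0.08, -0.05, 0.16.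

N8 is the middle atom of the chain, drawn with a formal positive charge between the oxide oxygen and the carbon that holds the trifluoromethyl group. In the calculation, among the labelled atoms N8 has become more negative by 0.11 e on the way to the transition state, more than any other.

Once more in the order reactant end of the path, transition state, product end, the bonds that change have these Wiberg orders (IAO basis, at B3LYP-D3(BJ)/def2-SVP): C9-C2 0.00, 0.34, 0.98; O4-C5 0.00, 0.15, 0.95; C9-N8 2.27, 2.04, 1.83; C2-C5 1.79, 1.51, 0.98; O4-N8 1.53, 1.47, 1.03.

C9-C2 joins the chain's carbon end to the ring carbon that bears a hydrogen, and O4-C5 joins the oxide oxygen to the ring carbon that bears the chlorine and stands next to the carbonyl group. By the computed orders, among the bonds that form or break the one furthest along at the transition state is C9-C2, which forms, at 35% of its change in bond order; the one least far along is O4-C5, which forms, at 15%.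

The synchronicity at the transition state is 0.61: it is counted only over the bonds that form or break (C9-C2 and O4-C5), not over those that only change their order, and 1 would mean that all of them have gone through the same share of their change in bond order.

The chain of O4, N8 and C9 and the double bond of C2 and C5 both change shape on the way to the ring of five reacting atoms: to reach its shape at the transition state partner A needs 17.7 kcal/mol of electronic energy and partner B 5.6 kcal/mol at B3LYP-D3(BJ)/def2-SVP in the gas phase: the larger part of the distortion is partner A's. Beside this cost the calculation finds an electronic interaction energy of -16.2 kcal/mol between the two distorted partners at the transition state at B3LYP-D3(BJ)/def2-SVP in the gas phase.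

The Wiberg orders of an atom's own changing bonds, summed at the reactant end of the path, then at the transition state, then at the product end: N8 (C9-N8 and O4-N8): 3.80, 3.51, 2.86, with a value at the transition state that is neither its lowest nor its highest by as much as 0.10.

For the closing of C9-C2 and O4-C5 the computed path has a 13.2 kcal/mol barrier in electronic energy above the separated molecules at ωB97M-V/def2-TZVP//B3LYP-D3(BJ)/def2-SVP in the gas phase.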